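`C[CH2:5][OH:1].C/[N:2]=[CH:4]/C1OCCO1>>C[CH:5]=[O:1].C[NH:2][CH2:4]C1OCCO1`

`C[CH2:5][OH:1].C/[N:2]=[CH:4]/c1cccnc1>>C[CH:5]=[O:1].C[NH:2][CH2:4]c1cccnc1`

Read from left to right, both reactions drawn here are of one class: each is an uncatalysed transfer of two hydrogens from an alcohol to an imine.

The single change between the two structures is the group on C4: a 1,3-dioxolan-2-yl group in the 1,3-dioxolan-2-yl member, a 3-pyridyl group in the 3-pyridyl member. The 1,3-dioxolan-2-yl group is a saturated five-membered ring with two oxygens, attached through the carbon that stands between them. The 3-pyridyl group is a six-membered pyridine ring with one nitrogen, attached through a carbon that has one ring carbon between it and that nitrogen. Everything else is shared. Ethanol is the alcohol in both members: O1 is its oxygen, C5 the carbon bearing that oxygen. The partner is an imine with a methyl group on N2 and a double bond between N2 and C4. Two bonds form, H5-C4 and H1-N2. Two bonds break, H5-C5 and O1-H1. C5-O1 rises to a double bond, and C4-N2 drops to a single bond. The changed group sits directly on C4, an atom that takes up a new bond. The products of both members are acetaldehyde and a secondary amine. In that amine, N2 carries its methyl group and the former H1, and C4 is a methylene carbon holding the changed group.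

The numbers compared are electronic energies in the gas phase; both levels use one set of geometries, optimised at B3LYP-D3(BJ)/def2-SVP; gaps of 1.0 kcal/mol or less are left uncalled; either member's barrier starts from the separated molecules. The 1,3-dioxolan-2-yl member comes to a barrier of 24.2 kcal/mol at B3LYP/def2-SVP, the 3-pyridyl member to one of 27.7 kcal/mol: the 1,3-dioxolan-2-yl member has the lower barrier, by 3.5 kcal/mol. At B3LYP-D3(BJ)/def2-SVP one finds a barrier of 16.6 kcal/mol for the 1,3-dioxolan-2-yl member and of 19.9 kcal/mol for the 3-pyridyl member: the two lie 3.3 kcal/mol apart, and the 1,3-dioxolan-2-yl member has the lower barrier. From B3LYP/def2-SVP to B3LYP-D3(BJ)/def2-SVP the 1,3-dioxolan-2-yl member's barrier moves by -7.6 kcal/mol and the 3-pyridyl member's by -7.8 kcal/mol; the 3-pyridyl member's barrier less the 1,3-dioxolan-2-yl member's makes a gap of +3.5 kcal/mol before the change and of +3.3 kcal/mol after, a move of 0.2 kcal/mol. Over 192 counted pairs, made of 189 reactions of this class, the same change of level moves a barrier by 6.5 kcal/mol in the median and a pair's gap by 0.3 kcal/mol, sizes without sign; eight of ten gaps move by 0.9 kcal/mol or less; of the 99 pairs with a called gap at B3LYP/def2-SVP the order is the same at B3LYP-D3(BJ)/def2-SVP for 89, the other way round for none and too close to call for 10; the class's count takes in this pair too. As for a further pair of this class, the gap at B3LYP/def2-SVP carries over to B3LYP-D3(BJ)/def2-SVP as it is, within 0.9 kcal/mol in eight cases of ten; a barrier by itself moves by 6.5 kcal/mol in the median, at least twice as far as a gap (0.3 kcal/mol); how true either level is lies outside these numbers. The gap of this pair moves by 0.2 kcal/mol, which lies within the 0.9 kcal/mol that covers eight cases of ten; the pair's order holds: the 1,3-dioxolan-2-yl member has the lower barrier at B3LYP/def2-SVP and at B3LYP-D3(BJ)/def2-SVP.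

How often such an estimate holds was counted on some computed cases of the class; for further cases it may hold less often.

On the same geometries the more reliable ωB97M-V/def2-TZVP gives barriers of 28.7 kcal/mol for the 1,3-dioxolan-2-yl member and 30.0 kcal/mol for the 3-pyridyl member.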